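`Clc1ccccc1[C:6](/[CH:4]=[CH:5]\[CH:2]=[CH2:8])=[CH2:3]`

The bonds to be made and broken among C3, C6, C4, C5, C2 and C8 are read off the labelled reaction: `Clc1ccccc1[C:6](/[CH:4]=[CH:5]\[CH:2]=[CH2:8])=[CH2:3]>>Clc1ccccc1[C:6]1=[CH:4][CH:5]=[CH:2][CH2:8][CH2:3]1`. As drawn, from left to right, this step is a 6 pi electrocyclic ring closure.

The reactant is an open-chain conjugated triene whose six reacting carbon atoms run in the order C3, C6, C4, C5, C2, C8. Its three double bonds in this chain are C6-C3, C5-C4 and C8-C2, and the single bonds C4-C6 and C2-C5 link them. The central double bond, C5-C4, is drawn with C6 and C2 cis to each other. The two ends of the chain, C3 and C8, are both methylene carbons.

One new bond forms in the step: C8-C3 joins those two methylene ends, so the chain closes on itself. No bond is lost outright, and the other five bonds that change only change their order. C8-C2, C5-C4 and C6-C3 each drop to a single bond. C2-C5 and C4-C6 each rise to a double bond. The three double bonds of the triene thus give way to two double bonds and a new single bond.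

The product is a cyclohexadiene. Its ring holds six carbon atoms, C6, C4, C5, C2, C8 and C3, with double bonds at C4-C6 and C2-C5, and with C8 and C3 as two neighbouring methylene groups.

The substitution at the reacting atoms is lopsided as drawn. C3 and C8 carry hydrogen alone, two atoms each, and C4, C5 and C2 carry one hydrogen each. C6 is the one reacting atom with a group other than hydrogen: a phenyl ring with a chlorine atom on the ring carbon next to the point of attachment. That aryl group therefore stands directly beside C3, one of the two atoms of the forming bond, while C8, the other atom, has no such neighbour. In the product the aryl group is still on C6, now a ring carbon, doubly bonded to C4 and singly bonded to C3.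

A bond's progress is the share made of its change in Wiberg bond order from end to end of the path; the energies, electronic, in the gas phase, at B3LYP-D3(BJ)/def2-SVP, count from the minimum at the reactant end of the path. 18.0 kcal/mol up to the saddle point, -27.7 kcal/mol from end to end of the path. The saddle point in numbers: C8-C3 2.28 Å (bond order 0.41). The forming bond has come 40% of its way at the saddle point; the 174 steps of its class computed alike show a median of 40%, eight of ten between 37% and 41%: this step lies at that median. Of these steps the half with a reaction energy of -22.7 kcal/mol or under has its saddle points at a median of 41%, the other half at 39%: 2 points apart, the more downhill half the further along, but step by step the tie is weak (a correlation of -0.45 between reaction energy and progress; short of -0.50): in this class the two halves do not part clearly; this step is of the more downhill half. Its class beside two others computed alike, in the order of their median reaction energies; each gives that median and the median of how far the bonds have come at the saddle points: a loss of carbon dioxide from a dioxazolone to an isocyanate (the Lossen type), 65 steps: -46.0 kcal/mol, 45%; this step's class, 174 steps: -22.7 kcal/mol, 40%; a retro-Diels-Alder loss of an alkyne from a 7-oxanorbornadiene to a furan, 90 steps: +11.2 kcal/mol, 60%. On a next step of this step's class allow for 3 points to either side of the class's median: eight of ten or more of its steps lie within that.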